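`[CH2:9]=[CH:2][CH:4]=[CH2:7].Fc1ccc(C[CH:3]=[O:6])cc1`

We start with the one thing that differs between the two structures: a hydrogen on C7 becomes a methyl group. Here is the hydrogen member, `[CH2:9]=[CH:2][CH:4]=[CH2:7].Fc1ccc(C[CH:3]=[O:6])cc1>>Fc1ccc(C[C@H:3]2[CH2:9][CH:2]=[CH:4][CH2:7][O:6]2)cc1`, and here is the methyl member, `C/[CH:7]=[CH:4]/[CH:2]=[CH2:9].Fc1ccc(C[CH:3]=[O:6])cc1>>C[C@@H:7]1[CH:4]=[CH:2][CH2:9][C@H:3](Cc2ccc(F)cc2)[O:6]1`. In both, the aldehyde `O=CCc1ccc(F)cc1` meets a diene, `C=CC=C` in the hydrogen member and `C=C/C=C/C` in the methyl member.

Let us read the labels off slowly. Two bonds form, C9-C3 and C7-O6. C2-C4 rises to a double bond, and C2-C9, C4-C7 and C3-O6 drop to single bonds. The product carries a ring of six atoms, with O6 and C7 as neighbours in it. We have the group, then, on C7 itself, an atom that gains a bond, the one to O6. C9, at the other end of the diene, keeps its two hydrogens.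

We put three questions on the board. What does a group on this carbon do to the barrier? Which of the new bonds answers to the change: the one at C7, the one at C9, or both? What charge do we find on the reacting atoms?

The barrier comes first, and for every energy here, unless something else is named, barriers are counted from the separated molecules and given in electronic energy, in the gas phase, at ωB97M-V/def2-TZVP//B3LYP-D3(BJ)/def2-SVP. In the calculation, going from the hydrogen member to the methyl member lowers the barrier in electronic energy above the separated molecules at ωB97M-V/def2-TZVP//B3LYP-D3(BJ)/def2-SVP in the gas phase by 3.8 kcal/mol, from 24.4 kcal/mol to 20.6 kcal/mol.

Now we look at the two transition states. In each, the reacting atoms form a ring of six atoms, and the calculation has it endo in both members. For what we read from these structures, charges are IAO charges and bond orders are Wiberg bond orders in the IAO basis, at B3LYP-D3(BJ)/def2-SVP.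

The group stands on C7. The next bond to ask about is C7-O6. C7-O6 at the transition state of the hydrogen member, 2.06 Å, is shorter than that bond at the transition state of the methyl member, 2.12 Å. We move along the diene to the bond at its other end, C9-C3. C9-C3 at the transition state of the methyl member, 1.98 Å, is shorter than that bond at the transition state of the hydrogen member, 2.02 Å.

Which of the two bonds has come further in the methyl member? C9-C3 is further along than C7-O6 at the transition state of the methyl member. And where does each saddle point stand on its path? The transition state is central in both members.

We turn to the charges, beginning with the atom that carries the change. Here the charge on C7 at the transition state of the hydrogen member, -0.13 e, is more negative than that at the transition state of the methyl member, 0.03 e. Its partner in the new bond comes next: the charge on O6 at the transition state of the methyl member, -0.49 e, is more negative than that at the transition state of the hydrogen member, -0.46 e. At the two atoms of the other new bond, the two members are about the same in the charge on C9 and the charge on C3, all at the transition state.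

Where does each reaction end, once the ring has closed? The calculation has an answer for the pair: the reaction energy in electronic energy between the separate, relaxed molecules of the two sides at ωB97M-V/def2-TZVP//B3LYP-D3(BJ)/def2-SVP in the gas phase for the methyl member, -29.6 kcal/mol, is lower than that for the hydrogen member, -28.5 kcal/mol.

Does the barrier go along with the C7-O6 distance at the transition state in this pair?

In this pair the lower barrier in electronic energy above the separated molecules at ωB97M-V/def2-TZVP//B3LYP-D3(BJ)/def2-SVP in the gas phase goes with the longer C7-O6 distance at the transition state.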